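Which bonds have to be made and which broken here, and between which labelled atoms? Read them off the reaction as drawn: `C/[N:7]=[C:1](\C)[O:8][C:5](=O)c1ccc([N+](=O)[O-])cc1>>C[N:7]([C:1](C)=[O:8])[C:5](=O)c1ccc([N+](=O)[O-])cc1`. As drawn, from left to right, this step is a Mumm rearrangement. N7-C5 is the bond to make and O8-C5 the bond to break. Two other bonds change their order, and you will come to them in a moment.

What are you looking at on the left? Take C1 as your starting point. It bears a methyl group, a double bond to N7 and a single bond to O8. N7 carries a methyl group of its own, and there is no hydrogen on it. O8 links C1 to C5, and C5 is a carbonyl carbon: besides O8 it bears a doubly bonded oxygen and a benzene ring, and that ring has a nitro group para to C5. How far apart are the two atoms that have to join? Count along the chain from N7 through C1 and O8 to C5 and you get three bonds.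

What happens at C5, then? The whole nitrobenzoyl unit, C5 with its oxygen and its ring, leaves O8 and ends up on N7. The remaining two changes are read straight from the drawing: C1-O8 rises to a double bond, and C1-N7 drops to a single bond.

What is new on the right? N7 now bears three carbons, its methyl group, C1 and C5, and C1 has become the carbon of an acetyl group, with O8 as its carbonyl oxygen.

Electronic energies in the gas phase, barriers from the reactant at its lowest located minimum; both levels on geometries from B3LYP-D3(BJ)/def2-SVP. 23.7 kcal/mol at M06-2X/def2-TZVP, 21.0 kcal/mol at ωB97M-V/def2-TZVP: this step's barrier moves by -2.7 kcal/mol between the two. For that change the class's median is -2.5 kcal/mol over 52 steps computed alike; eight of ten lie between -2.9 kcal/mol and -2.1 kcal/mol; this step lies inside that span. In eight of ten or more of these steps the class's median, added to the barrier at M06-2X/def2-TZVP, gave the barrier at ωB97M-V/def2-TZVP to within 0.4 kcal/mol: on a next step of the class computed alike allow for that much. For this step the sum is 21.2 kcal/mol and the barrier at ωB97M-V/def2-TZVP 21.0 kcal/mol: 0.2 kcal/mol apart, within the allowance; taken as it is, the barrier at M06-2X/def2-TZVP misses that at ωB97M-V/def2-TZVP by 2.7 kcal/mol; this step is one of the 52 steps counted.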